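`Br[c:8]1[n:6][n:11][cH:7][n:2][n:5]1.CO[C:10]#[CH:3]>>CO[C:10]1=[CH:3][C@:8]2(Br)[N:6]=[N:11][C@H:7]1[N:2]=[N:5]2`

`O=[N+]([O-])c1cccc(-[c:8]2[n:6][n:11][cH:7][n:2][n:5]2)c1.CO[C:10]#[CH:3]>>CO[C:10]1=[CH:3][C@@:8]2(c3cccc([N+](=O)[O-])c3)[N:6]=[N:11][C@@H:7]1[N:2]=[N:5]2`

The two reactions shown share their class: either one, taken from left to right as drawn, is a Diels-Alder reaction of an azine with an alkyne.

One group is swapped between the two structures: the bromo member has a bromine atom on C8, and the 3-nitrophenyl member has a 3-nitrophenyl ring there, bonded to C8 through a ring carbon, with the nitro group meta to that bond. Left-hand side, both members: the tetrazine ring, atoms in the order C8, N6, N11, C7, N2, N5, with a hydrogen on C7, plus methoxyacetylene, whose triple bond is C3-C10, with the methoxy group on C10 and a hydrogen on C3. Right-hand side, both members: one bicyclic molecule, C8 and C7 being the bridgeheads, joined by three bridges: N6-N11, N5-N2 and C3-C10. New bonds: C8-C3 and C7-C10, so two bonds form. No bond between labelled atoms is gone outright. In the old ring, C8-N5, C8-N6, N2-C7 and N11-C7 each drop to a single bond, while N5-N2 and N6-N11 each rise to a double bond. C3-C10 goes from triple to double. Note for later: the swapped group sits directly on C8 on both sides, so it is on an atom whose bonds change, a ring carbon on the left and a bridgehead bonded to C3, N5 and N6 on the right.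

Two reaction energies within 1.0 kcal/mol of each other are too close to call; otherwise the more negative one is named as the lower; the structures of reactants and products were optimised once, in the gas phase, and both media use them; one definition serves both members: right-hand side less left-hand side, taken between the separate, relaxed molecules of the two sides; the level B3LYP-D3(BJ)/def2-SVP and electronic energy are common to the four reaction energies.

In the gas phase, -48.3 kcal/mol is computed as the reaction energy of the bromo member, -44.5 kcal/mol as that of the 3-nitrophenyl member: the bromo member is lower in reaction energy by 3.8 kcal/mol.

In a conductor-like polarizable continuum model of acetonitrile the reaction energy of the bromo member is -45.1 kcal/mol and that of the 3-nitrophenyl member -41.3 kcal/mol, so that the bromo member lies 3.8 kcal/mol lower.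

The difference, the 3-nitrophenyl member's reaction energy less the bromo member's, is itself a reaction energy: that of a formal exchange, the 3-nitrophenyl member's reaction run forwards and the bromo member's run backwards.

The step from the gas phase to the conductor-like model of acetonitrile changes the reaction energy of the bromo member by +3.2 kcal/mol and that of the 3-nitrophenyl member by +3.2 kcal/mol; the difference is +3.8 kcal/mol both times: unchanged to the tenth.

From 84 reactions of this class 100 pairs were formed and counted: one reaction energy shifts by 3.2 kcal/mol and a pair's difference by 0.4 kcal/mol (median sizes); in eight pairs out of ten the difference changes by 0.7 kcal/mol at most; 82 pairs can be ranked in the gas phase, and in the conductor-like model of acetonitrile the ranking is unchanged in 74, reversed in none and lost, as too close, in 8; the pairs counted for the class include this pair.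

Looking ahead to the next pair of this class, carry the difference in the gas phase over unchanged; eight times out of ten the difference in the conductor-like model of acetonitrile lies within 0.7 kcal/mol of that; of the 82 ranked pairs the ranking survives in 74; one reaction energy alone shifts by 3.2 kcal/mol in the median, at least double the 0.4 kcal/mol of a difference; what is measured is the change of medium, not the error of the continuum model.

In this pair the difference is the same to the tenth at both settings, within the rule's 0.7 kcal/mol; in the gas phase as in the conductor-like model of acetonitrile, the lower reaction energy belongs to the bromo member.

How often such an estimate holds was counted on some computed cases of the class; for further cases it may hold less often.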